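What happens, bond by bond, in this reaction: `[CH:2]#[N+:1][S-:7].CCO[CH:3]=[C:6](C)C>>CCO[C@H:3]1[CH:2]=[N:1][S:7][C:6]1(C)C`?

Let us take it slowly and start with the bonds that have to be made. C2-C3 and S7-C6 are the two new bonds, and no atom leaves either partner.

Read the left side. In `[CH:2]#[N+:1][S-:7]`, C2 carries one hydrogen and a triple bond to N1. N1 bears the formal positive charge and is joined to S7, which bears the formal negative charge. The chain of C2, N1 and S7 therefore has two ends, C2 and S7. In `CCO[CH:3]=[C:6](C)C`, C3 and C6 are joined by a double bond. C3 carries a hydrogen and the ethoxy group, and C6 carries two methyl groups.

C2-C3 forms at one end of the chain and S7-C6 forms at the other, so each end is tied to one alkene carbon. C3-C6 drops to a single bond. C2-N1 is drawn triple on the left and double on the right. Walking round the new ring from C3 gives C2, N1, S7, C6 and back to C3. The drawn product `CCO[C@H]1C=NSC1(C)C` has a five-membered ring and carries no formal charges.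

As drawn, from left to right, this step is a 1,3-dipolar cycloaddition of a nitrile sulfide to an alkene.

To follow this along the path, we need two conventions. Unless something else is named, an energy here is an electronic energy at B3LYP-D3(BJ)/def2-SVP in the gas phase, and a barrier is counted from the complex of the two partners. Bond orders are Wiberg bond orders in the IAO basis and charges are IAO charges.

Where on the path does the transition state lie? The transition state lies at 27% of the stretch of the path in which the bonds change. Take the distances between C2 and C3 and between S7 and C6 there. 27% into the stretch of the path in which the bonds change, the electronic energy at B3LYP-D3(BJ)/def2-SVP in the gas phase stands at 19.4 kcal/mol above the complex of the two partners; C2-C3 is 2.18 Å long (bond order 0.31), S7-C6 is 2.88 Å long (0.22).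

How far have the bond changes come at this transition state? Judged by how far the bond changes have come at the transition state, 28% on average (under 40% early, over 60% late), the transition state is early; the per cent of the stretch says where it lies on the way, which is another measure.

How high is the barrier? The climb comes out as a barrier in electronic energy above the complex of the two partners at B3LYP-D3(BJ)/def2-SVP in the gas phase that comes to 19.4 kcal/mol. Beside it stands a barrier in electronic energy above the complex of the two partners at ωB97M-V/def2-TZVP//B3LYP-D3(BJ)/def2-SVP in the gas phase that comes to 22.6 kcal/mol. The path has a single stage.

Then go on along the path and look at C2-C3 and S7-C6 again. 99% into the stretch of the path in which the bonds change, the electronic energy at B3LYP-D3(BJ)/def2-SVP in the gas phase stands at 21.3 kcal/mol below the complex of the two partners; C2-C3 is 1.53 Å long (bond order 0.96), S7-C6 is 2.15 Å long (0.83). At 99% of that stretch the path is not yet at its end: the energy there lies 9.5 kcal/mol above the minimum at the product end of the path. The calculation gives a reaction energy of -30.8 kcal/mol in electronic energy between the minima at the two ends of the path at B3LYP-D3(BJ)/def2-SVP in the gas phase. B3LYP-D3(BJ)/def2-SVP puts this step's reaction energy too high: on the same geometries ωB97M-V/def2-TZVP gives -40.3 kcal/mol.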